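What could the forecaster see? The structures, the bonds that change, the level and the medium. What could it not see? Any number from the calculation. I start from the same place, with the reaction as drawn: `COC(=O)[C:9](S(C)(=O)=O)=[N+:8]=[N-:6].c1coc([C:3]#[CH:5])c1>>COC(=O)[C@:9]1(S(C)(=O)=O)[N:8]=[N:6][C:3](c2ccco2)=[CH:5]1`. The step drawn here, read from left to right, is a 1,3-dipolar cycloaddition of a diazo compound to an alkyne. Partner A is `COC(=O)[C:9](=[N+:8]=[N-:6])S(C)(=O)=O`, which bears N6, N8 and C9, and partner B is `[CH:5]#[C:3]c1ccco1`, which bears C3 and C5.

I read the atoms first. C9 carries the ester group and the methanesulfonyl group. C3 carries the furan ring, and C5 is the terminal carbon with its hydrogen. Two bonds form, C9-C5 and N6-C3. A ring of five atoms closes: C9, N8, N6, C3 and C5.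

Now the forecaster's line of thought. The forecaster reasoned that the ester and sulfonyl groups would leave the dipole poor in electrons. It reasoned that the alkyne would donate into the empty orbital of the dipole. It thought the furan ring would polarize the triple bond toward C5. The forecaster expected C9-C5 to be the shorter of the two forming bonds at the transition state, with N6-C3 trailing it. The forecaster thought the two acceptors and the furan donor should both ease the barrier. It also thought an alkyne would be a less willing partner than an alkene. The forecaster concluded that one value for the barrier could be named from that balance. The forecaster judged the step strongly exothermic and expected a central transition state.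

I turn to the calculation and take the geometry up front. The saddle point carries a single imaginary frequency of 442i cm-1. Along the path the bonds change in one stage. Of the stretching of the two forming bonds in the imaginary mode, C9-C5 makes up 59%. I take the new bonds one at a time. The optimised structure has C9-C5 at 2.16 Å at the transition state. The forecast of 2.20 Å for C9-C5 is 0.04 Å longer than the calculated value and counts as a hit. Now the second new bond. The computed geometry has N6-C3 at 2.36 Å. The forecast of 2.50 Å for N6-C3 is 0.14 Å longer than the calculated value and counts as a hit. Where do these two bonds finish? The path ends with C9-C5 at 1.48 Å at the product end of the path and N6-C3 at 1.44 Å.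

I leave the geometry for the energy. The level is ωB97M-V/def2-TZVP//B3LYP-D3(BJ)/def2-SVP in the gas phase and the energies are given in enthalpy, unless something else is named; a barrier is counted from the separated molecules. Across the whole step, the calculation gives a reaction energy of -44.9 kcal/mol in enthalpy between the separate, relaxed molecules of the two sides at ωB97M-V/def2-TZVP//B3LYP-D3(BJ)/def2-SVP in the gas phase. I note that and go to the saddle point. Does the medium move the barrier? Going from the gas phase to a conductor-like polarizable continuum model of acetonitrile at B3LYP-D3(BJ)/def2-SVP, in electronic energy, raises the barrier, counted from the separated molecules, by 1.8 kcal/mol. Going from the gas phase to the SMD (solvation model based on density) continuum model of toluene at B3LYP-D3(BJ)/def2-SVP, in electronic energy, moves the barrier, counted from the separated molecules, by 0.1 kcal/mol, which counts as about the same. Now the barrier itself, across the functionals. With the saddle point and the minima on both sides kept as optimised at B3LYP-D3(BJ)/def2-SVP, the barrier in enthalpy above the separated molecules in the gas phase comes to 15.0 kcal/mol at B3LYP-D3(BJ)/def2-SVP, 22.8 kcal/mol at B3LYP/6-31G(d), 19.0 kcal/mol at M06-2X/6-31G(d), 19.1 kcal/mol at PBE0-D3(BJ)/def2-TZVP and 22.0 kcal/mol at ωB97M-V/def2-TZVP. The blind forecast of 21.0 kcal/mol for the barrier in enthalpy above the separated molecules at ωB97M-V/def2-TZVP//B3LYP-D3(BJ)/def2-SVP in the gas phase lies 1.0 kcal/mol under the calculated value and counts as a hit.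

One question remains, the look of the transition state. I need a yardstick for it. The bond orders are of Wiberg's kind, in the IAO basis and the charges are IAO charges, at B3LYP-D3(BJ)/def2-SVP. For the two forming bonds I find C9-C5 with a bond order of 0.33 at the transition state and N6-C3 with a bond order of 0.25. Beside them stand C9-N8 with a bond order of 1.24, C5-C3 with a bond order of 2.43 and N8-N6 with a bond order of 2.32. I check the two atoms that meet in the new carbon-carbon bond. For C9 I read -0.36 e on C9 at the reactant end of the path and then -0.25 e on C9 at the transition state. For C5 I read -0.19 e on C5 at the reactant end of the path and then -0.22 e on C5 at the transition state. Back to the bonds. C9-C5 has covered 31% of the way to its product bond order, and N6-C3 has covered 23% of the way to its product bond order. On average the two forming bonds stand at 27% of their change in bond order. The structure has a synchronicity of 0.85 at the transition state. The blind forecast that the transition state would be central does not hold: the transition state is early.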